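`C[c:1]1[n:5][n:3][n:8](-c2ccccc2OC(F)(F)F)[n:7]1`

Two ring bonds have to break, C1-N5 and N8-N3, and no new bond has to be made between atoms that start apart: `C[c:1]1[n:5][n:3][n:8](-c2ccccc2OC(F)(F)F)[n:7]1>>C[C:1]#[N+:7][N-:8]c1ccccc1OC(F)(F)F.[N:5]#[N:3]`. The ring of the tetrazole has five atoms, four nitrogens and one carbon. C1 carries the methyl group, and N8 carries a phenyl ring with a trifluoromethoxy group next to the point of attachment. Reading the drawing as a chemist reads any scheme, N3 and N5 leave as a pair, and N3-N5 is the triple bond of dinitrogen on the right. C1-N7 is drawn as a triple bond in the other product, with a positive charge on N7 and a negative charge on N8.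

The step drawn here, read from left to right, is a loss of dinitrogen from a 2-substituted tetrazole to a nitrile imine.

Three things are open. How high is the climb to the saddle point? Where does that count start? And how far does the number move when the same structures go through another method?

For everything that comes next, energies are given in electronic energy at ωB97M-V/def2-TZVP//B3LYP-D3(BJ)/def2-SVP in the gas phase and a barrier is counted from the reactant at its lowest located minimum, unless something else is named. The calculation puts the climb at a 42.6 kcal/mol barrier at ωB97M-V/def2-TZVP//B3LYP-D3(BJ)/def2-SVP in the gas phase, in electronic energy, above the reactant at its lowest located minimum.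

Now the starting point. One molecule stands on the left, with no partner to separate from. The end of the path itself still offers a zero of its own. Counted from there, the climb comes out as a 42.6 kcal/mol barrier at ωB97M-V/def2-TZVP//B3LYP-D3(BJ)/def2-SVP in the gas phase, in electronic energy, above the minimum at the reactant end of the path.

Next comes the method, the thing a synthetic chemist tends to skip over when reading a quoted barrier. Here the structures stay put and only the energy evaluation changes: keeping the structures of the saddle point and of the minima on both sides as B3LYP-D3(BJ)/def2-SVP gave them, the barrier in electronic energy above the reactant at its lowest located minimum in the gas phase is 34.5 kcal/mol at B3LYP-D3(BJ)/def2-SVP, 34.0 kcal/mol at B3LYP-D3(BJ)/6-31G(d), 31.7 kcal/mol at B3LYP-D3(BJ)/def2-TZVP, 41.2 kcal/mol at PBE0-D3(BJ)/def2-TZVP and 42.6 kcal/mol at ωB97M-V/def2-TZVP.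

Each of these can be held against the method that produced the structures. Start by swapping the basis set alone. Set against B3LYP-D3(BJ)/def2-SVP, B3LYP-D3(BJ)/6-31G(d)//B3LYP-D3(BJ)/def2-SVP moves the barrier, counted from the reactant at its lowest located minimum, by 0.5 kcal/mol: the two values count as about the same; both barriers are in electronic energy in the gas phase. A second swap of basis set comes next. Set against B3LYP-D3(BJ)/def2-SVP, B3LYP-D3(BJ)/def2-TZVP//B3LYP-D3(BJ)/def2-SVP lowers the barrier, counted from the reactant at its lowest located minimum, by 2.8 kcal/mol; both barriers are in electronic energy in the gas phase. Now change the functional as well as the basis set. Set against B3LYP-D3(BJ)/def2-SVP, PBE0-D3(BJ)/def2-TZVP//B3LYP-D3(BJ)/def2-SVP raises the barrier, counted from the reactant at its lowest located minimum, by 6.7 kcal/mol; both barriers are in electronic energy in the gas phase.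

That leaves the far end of the step, with the two products on the right. The geometry's own method gives a reaction energy of 12.2 kcal/mol at B3LYP-D3(BJ)/def2-SVP in the gas phase, in electronic energy, between the minima at the two ends of the path. The step has a reaction energy of 15.4 kcal/mol at ωB97M-V/def2-TZVP//B3LYP-D3(BJ)/def2-SVP in the gas phase, in electronic energy, between the minima at the two ends of the path.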